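`[CH:2]#[N+:9][NH-:6].Fc1cc(F)cc([C:8]#[CH:7])c1>>Fc1cc(F)cc(-[c:8]2[cH:2][n:9][nH:6][cH:7]2)c1`

`[CH:2]#[N+:9][NH-:6].Fc1c(F)c(F)c([C:8]#[CH:7])c(F)c1F>>Fc1c(F)c(F)c(-[c:8]2[cH:2][n:9][nH:6][cH:7]2)c(F)c1F`

Read from left to right, both reactions drawn here are of one class: each is a 1,3-dipolar cycloaddition of a nitrile imine to an alkyne.

The single change between the two structures is the aryl group on C8. The 3,5-difluorophenyl member carries a benzene ring with fluorine at the two meta positions and hydrogen on the other three open ring carbons; the pentafluorophenyl member carries a benzene ring with fluorine on all five open ring carbons. This ring is bonded directly to C8, an atom that gains a bond in the reaction, and the fluorines stand further off, on the ring.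

The other partner is the same in both reactions: the parent nitrile imine, a chain of three atoms, C2, N9 and N6. C2 carries one hydrogen and a triple bond to N9, N9 carries the positive charge, and N6 carries one hydrogen and the negative charge. Each alkyne is terminal: C7 carries a hydrogen, C8 carries the aryl group, and a triple bond joins them.

Two bonds form. C2-C8 joins the carbon end of the nitrile imine to the aryl-bearing alkyne carbon, and N6-C7 joins its nitrogen end to the terminal alkyne carbon. As drawn, no bond breaks: C2-N9 and C8-C7 remain as bonds of the new ring. Each product is a pyrazole, a five-membered ring of C8, C2, N9, N6 and C7, with the formal charges gone. N6 keeps its hydrogen, and the aryl group stays on C8, between C2 and C7.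

The geometries come from B3LYP-D3(BJ)/def2-SVP for both kinds of energy, the harmonic frequencies from the same level; the zero of both barriers is the separated molecules; the level and the medium stay the same throughout: B3LYP-D3(BJ)/def2-SVP, in the gas phase; which barrier is the lower is said only for gaps over 1.0 kcal/mol; the zero-point-corrected energy is the electronic energy plus the zero-point energy of the harmonic vibrations. In electronic energy one finds a barrier of 6.5 kcal/mol for the 3,5-difluorophenyl member and of 5.2 kcal/mol for the pentafluorophenyl member: the two lie 1.3 kcal/mol apart, and the pentafluorophenyl member has the lower barrier. In the zero-point-corrected energy, the 3,5-difluorophenyl member has a barrier of 7.4 kcal/mol and the pentafluorophenyl member one of 6.3 kcal/mol: the pentafluorophenyl member has the lower barrier, by 1.1 kcal/mol. The barriers move by +0.9 kcal/mol for the 3,5-difluorophenyl member and by +1.1 kcal/mol for the pentafluorophenyl member between electronic energy and the zero-point-corrected energy; with its sign, as the pentafluorophenyl member's barrier less the 3,5-difluorophenyl member's, the gap reads -1.3 kcal/mol and then -1.1 kcal/mol: a move of 0.2 kcal/mol. Across 107 counted pairs of 111 reactions in this class, a barrier's move has a median size of 0.9 kcal/mol, a gap's move one of 0.1 kcal/mol, and eight of ten gaps move by no more than 0.2 kcal/mol; where the gap is called in electronic energy, in 50 pairs, the order holds in the zero-point-corrected energy in 50, turns in none and is too close to call in none; this pair is among those counted. If a further pair of this class is in question, the gap in electronic energy carries over to the zero-point-corrected energy as it is, within 0.2 kcal/mol in eight cases of ten; the barriers themselves move at least twice as far: 0.9 kcal/mol in the median against 0.1 kcal/mol; what is counted is what the change of the kind of energy does to a pair's gap, not the error of the harmonic treatment. Worked on this pair: a move of 0.2 kcal/mol, within the allowance of 0.2 kcal/mol; the pair's order holds: the pentafluorophenyl member has the lower barrier in electronic energy and in the zero-point-corrected energy.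

How often such an estimate holds was counted on some computed cases of the class; for further cases it may hold less often.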